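The forecaster had before it the two drawn structures, the list of bonds that change, the level and the medium. It had no energy, no length and no bond order from the calculation. The reactant is `[H]/N=[C:7](\C)[C:2](=C)/[C:5](N)=[N:8]/N` and the product is `[H]/N=[C:7](\C)[N:8](N)[C:5](N)=[C:2]=C`. In the reactant the imine carbon C7, which carries a methyl group, is bonded to C2. C2 bears a terminal methylene group and is joined to C5, and C5 carries an amino group and a double bond to N8. In the product C7 is attached to N8, and C2 stands in the middle of a cumulated pair of double bonds. C7-N8 forms and C2-C7 breaks. The four reacting atoms C7, C2, C5 and N8 have to close a ring at the transition state.

From these structures the forecaster reasoned that a carbon group migrating across three atoms should be costly, since it could not keep good overlap with both ends at once. It thought that the lone pair on N8 could attack C7 as a nucleophile, and that this should bring the cost down somewhat but not dramatically. On the geometry, the forecaster expected C2-C7 to be stretched clearly beyond a normal single bond. It expected C7-N8 to be slightly shorter than that, since it reasoned that carbon-nitrogen bonds should be shorter than carbon-carbon ones. The forecaster pictured both partial bonds with alike fractional order, so it expected a transition state near the middle of the path.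

The calculation can now be set beside this, geometry ahead of energy. According to it, the path runs in one stage. The saddle point shows lengths of 1.54 Å for C7-N8 and 1.84 Å for C2-C7 at the transition state. For reference, the calculation gives a C2-C7 distance of 1.51 Å at the reactant end of the path, and for the new bond it gives a C7-N8 distance of 1.39 Å at the product end of the path.

How far each bond has changed is a matter of bond orders, and a convention is needed: bond orders are Wiberg bond orders in the IAO basis and charges are IAO charges, at B3LYP-D3(BJ)/def2-SVP. The calculation gives C7-N8 with a bond order of 0.79 at the transition state and C2-C7 with a bond order of 0.58. The two partial bonds are thus less alike in order than the forecaster had pictured. In terms of progress, C7-N8 stands at 71% of its change in bond order, while C2-C7 stands at 42% of its change in bond order. As the calculation has it, at the transition state, C7-N8 is further along than C2-C7, and on average the two forming and breaking bonds stand at 56% of their change in bond order at the transition state. The two flanking bonds of the ring appear as C5-C2 with a bond order of 1.17 and C5-N8 with a bond order of 1.34. The charges speak to the nucleophilic picture only as numbers. On the nitrogen the calculation finds a charge of -0.27 e on N8 at the reactant end of the path and a charge of -0.06 e on N8 at the transition state. On the migrating carbon it finds a charge of 0.19 e on C7 at the reactant end of the path and a charge of 0.25 e on C7 at the transition state.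

The energies come with their convention: barriers are counted from the minimum at the reactant end of the path; unless something else is named they are given in electronic energy, in the gas phase, at ωB97M-V/def2-TZVP//B3LYP-D3(BJ)/def2-SVP. The calculation gives a barrier of 57.8 kcal/mol in electronic energy above the minimum at the reactant end of the path at ωB97M-V/def2-TZVP//B3LYP-D3(BJ)/def2-SVP in the gas phase. Across the functionals used, the same saddle point gives a barrier in electronic energy above the minimum at the reactant end of the path in the gas phase of 55.6 kcal/mol at B3LYP-D3(BJ)/def2-SVP, 58.6 kcal/mol at M06-2X/def2-TZVP and 57.8 kcal/mol at ωB97M-V/def2-TZVP. For the step as a whole the calculation gives a reaction energy of 23.8 kcal/mol in electronic energy between the minima at the two ends of the path at ωB97M-V/def2-TZVP//B3LYP-D3(BJ)/def2-SVP in the gas phase.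

What remains is the comparison, item by item. On the height of the barrier, the blind forecast of 50.0 kcal/mol for the barrier in electronic energy above the minimum at the reactant end of the path at ωB97M-V/def2-TZVP//B3LYP-D3(BJ)/def2-SVP in the gas phase came out 7.8 kcal/mol too low. On the forming bond, the blind forecast of 1.95 Å for C7-N8 at the transition state came out 0.41 Å too long. On the breaking bond, the forecast of 2.05 Å for C2-C7 came out 0.21 Å too long. On the place of the saddle point along the path, the blind forecast that the transition state would be central holds: the saddle point is central.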